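In `C=[C:4]=[CH:2][C:5](C)(O)[CH:6]=O>>C=[C:4]([CH:6]=O)/[CH:2]=[C:5](/C)O`, one bond has to be made, C4-C6, and one has to be broken, C5-C6. C6 is the formyl carbon. In the reactant it is attached to C5, which also carries a methyl group and a hydroxyl group; in the product it is attached to C4. C2 lies between these two carbons and stays bonded to both, while the two bonds it shares change their order as drawn. C5-C2 rises to a double bond. C4-C2 drops to a single bond. In the product C4 bears a methylene end and the formyl group, and C5 keeps its methyl and hydroxyl groups.

At the saddle point of this step, the reacting atoms C2, C4, C5 and C6 form a ring of four atoms. The saddle point and the minima on both sides were optimised at B3LYP-D3(BJ)/def2-SVP, and every other level here is a single point on those geometries. What does the dispersion term do at the level of the geometry? How far does the barrier differ from one level to the next, and in which direction? How far does the reaction energy differ?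

Unless something else is named, an energy here is an electronic energy at B3LYP-D3(BJ)/def2-SVP in the gas phase, and a barrier is counted from the minimum at the reactant end of the path. The dispersion term is the place to begin: at B3LYP-D3(BJ)/def2-SVP, in electronic energy, the D3(BJ) dispersion term moves the barrier, counted from the minimum at the reactant end of the path, by 0.2 kcal/mol, which counts as about the same. Two further levels differ from the geometry's own in both functional and basis set. Going from B3LYP-D3(BJ)/def2-SVP to M06-2X/def2-TZVP//B3LYP-D3(BJ)/def2-SVP, in electronic energy in the gas phase, raises the barrier, counted from the minimum at the reactant end of the path, by 3.6 kcal/mol. For the remaining level, going from B3LYP-D3(BJ)/def2-SVP to ωB97M-V/def2-TZVP//B3LYP-D3(BJ)/def2-SVP, in electronic energy in the gas phase, raises the barrier, counted from the minimum at the reactant end of the path, by 5.3 kcal/mol.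

The barriers themselves come in the same sequence of levels. The step on its own optimised geometries carries a barrier of 51.5 kcal/mol in electronic energy above the minimum at the reactant end of the path at B3LYP-D3(BJ)/def2-SVP in the gas phase. With the dispersion term left out, the step shows a barrier of 51.6 kcal/mol in electronic energy above the minimum at the reactant end of the path at B3LYP/def2-SVP//B3LYP-D3(BJ)/def2-SVP in the gas phase. The next single point yields a barrier of 55.1 kcal/mol in electronic energy above the minimum at the reactant end of the path at M06-2X/def2-TZVP//B3LYP-D3(BJ)/def2-SVP in the gas phase. The remaining single point yields a barrier of 56.8 kcal/mol in electronic energy above the minimum at the reactant end of the path at ωB97M-V/def2-TZVP//B3LYP-D3(BJ)/def2-SVP in the gas phase.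

The energy between reactant and product remains. For the geometry's own level, the calculation has a -25.8 kcal/mol reaction energy in electronic energy between the minima at the two ends of the path at B3LYP-D3(BJ)/def2-SVP in the gas phase. With the dispersion term left out, the step shows a -25.9 kcal/mol reaction energy in electronic energy between the minima at the two ends of the path at B3LYP/def2-SVP//B3LYP-D3(BJ)/def2-SVP in the gas phase. The two single points carry a -21.0 kcal/mol reaction energy in electronic energy between the minima at the two ends of the path at M06-2X/def2-TZVP//B3LYP-D3(BJ)/def2-SVP in the gas phase and a -21.0 kcal/mol reaction energy in electronic energy between the minima at the two ends of the path at ωB97M-V/def2-TZVP//B3LYP-D3(BJ)/def2-SVP in the gas phase.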